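`C/[C:5](=[CH:4]/[C-:8]=[NH2+:6])[CH:7]1O[CH2:3]1`

Two bonds carry this step. C3-C8 forms, and C3-C7 breaks. I start from `C/[C:5](=[CH:4]/[C-:8]=[NH2+:6])[CH:7]1O[CH2:3]1` and I want to reach `C[C:5]1=[CH:7]O[CH2:3][C:8]([NH2:6])=[CH:4]1`.

I read the reactant. C7 and C3 sit in a three-membered ring with an oxygen. C7 hangs on C5. C5 is drawn with a double bond to C4. C4 leads on to C8, which bears the formal negative charge. N6, on C8, bears the formal positive charge.

Now I move the atoms. C3 lets go of C7 but keeps its oxygen. C3 then takes hold of C8. The oxygen still links C7 and C3, so a six-membered ring closes in the product. The small ring is gone.

The drawn bonds shift along with that. C8-N6 drops to a single bond, and N6 ends as a plain amino group. C8-C4 rises to a double bond. C5-C4 drops to a single bond. C5-C7 rises to a double bond. Both formal charges vanish.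

At the saddle point the reacting atoms form a ring of five atoms. I count them: C3, C7, C5, C4, C8. Good.

The saddle point and the minima on both sides were optimised at B3LYP-D3(BJ)/def2-SVP. Every other level is a single point on those geometries.

My questions are these. How high is the barrier at the geometry's own level? What does each of the other levels give? By how much does the number move?

The convention comes next: barriers are counted from the minimum at the reactant end of the path; unless something else is named they are given in electronic energy, in the gas phase, at B3LYP-D3(BJ)/def2-SVP.

For the climb, the barrier in electronic energy above the minimum at the reactant end of the path in the gas phase, always with the saddle point and the minima on both sides as optimised at B3LYP-D3(BJ)/def2-SVP, comes to 36.1 kcal/mol at B3LYP-D3(BJ)/def2-SVP, 36.9 kcal/mol at B3LYP/def2-SVP and 40.9 kcal/mol at ωB97M-V/def2-TZVP.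

Now the reaction energies. The geometry's own level gives a reaction energy in electronic energy between the minima at the two ends of the path at B3LYP-D3(BJ)/def2-SVP in the gas phase that comes to -57.9 kcal/mol. Then the calculation gives a reaction energy in electronic energy between the minima at the two ends of the path at B3LYP/def2-SVP//B3LYP-D3(BJ)/def2-SVP in the gas phase that comes to -56.6 kcal/mol. The remaining level gives a reaction energy in electronic energy between the minima at the two ends of the path at ωB97M-V/def2-TZVP//B3LYP-D3(BJ)/def2-SVP in the gas phase that comes to -54.0 kcal/mol.

Now the shifts of the barrier. As for the dispersion term, at B3LYP-D3(BJ)/def2-SVP, in electronic energy, the D3(BJ) dispersion term moves the barrier, counted from the minimum at the reactant end of the path, by 0.8 kcal/mol, which counts as about the same. As for the remaining level, set against B3LYP-D3(BJ)/def2-SVP, ωB97M-V/def2-TZVP//B3LYP-D3(BJ)/def2-SVP raises the barrier, counted from the minimum at the reactant end of the path, by 4.8 kcal/mol, both in electronic energy in the gas phase.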